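`CO[C:4]1=[C:8](OC)[C@@H:9](c2ccco2)[C:7]1=O`

The bonds to look at are C7-C9, which has to break, and the three around it whose order changes, C7-C4, C8-C9 and C4-C8, in this reaction: `CO[C:4]1=[C:8](OC)[C@@H:9](c2ccco2)[C:7]1=O>>CO[C:4](/[C:8](OC)=[CH:9]\c1ccco1)=[C:7]=O`. As drawn, from left to right, this step is an electrocyclic ring opening of a cyclobutenone to a vinylketene.

Read the starting material as drawn. It is a four-membered carbon ring made of C4, C8, C9 and C7, in that order around the ring, with a double bond between C4 and C8 and a ketone at C7. C4 and C8 each carry a methoxy group. C9 is the one saturated ring carbon: it bears a hydrogen and a furan ring, attached through the furan carbon next to the furan oxygen, and it is a stereocentre as drawn. C7 carries its carbonyl oxygen and has C4 and C9 as its ring neighbours. The furan ring stands outside the reacting atoms, and none of its bonds changes in this step.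

The bond that goes is C7-C9, the single bond between the carbonyl carbon and the carbon bearing the furan. C7-C4 rises to a double bond, C8-C9 rises to a double bond, and C4-C8 drops to a single bond. No bond forms between atoms that were unbonded in the starting material. The product is an open chain. What is new in it is a ketene unit, with C7 doubly bonded to both C4 and its oxygen and C4 keeping its methoxy group, and an alkene between C8 and C9, with C8 keeping its methoxy group and C9 now a flat alkene carbon bearing the hydrogen and the furan.

Barriers from the minimum at the reactant end of the path, in electronic energy, in the gas phase, on geometries optimised at B3LYP-D3(BJ)/def2-SVP. From B3LYP/def2-SVP to B3LYP-D3(BJ)/def2-SVP this step's barrier goes from 27.0 kcal/mol to 25.5 kcal/mol: by -1.5 kcal/mol. Over 95 steps of the class, computed alike, that change has a median of -0.6 kcal/mol; its middle eight tenths run from -1.0 kcal/mol to -0.3 kcal/mol: this step lies under the lower end of that span. In eight of ten or more of these steps the class's median, added to the barrier at B3LYP/def2-SVP, gave the barrier at B3LYP-D3(BJ)/def2-SVP to within 0.4 kcal/mol: on a next step of the class computed alike allow for that much. For this step the sum did not come within the allowance: 26.4 kcal/mol, 0.9 kcal/mol from its barrier at B3LYP-D3(BJ)/def2-SVP; without the median added the miss is 1.5 kcal/mol; this step is itself among the 95 steps counted.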